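`Clc1ccc([S@+:3]([CH2-:5])[CH2:7][CH3:4])cc1`

Study notes on one sulfonium ylide. S3 carries three groups: a benzene ring with chlorine para to sulfur, a methylene carbon C5 with the formal negative charge, and an ethyl group attached through C7. The terminal carbon of that ethyl group, C4, is a methyl carbon bearing H4 and two further hydrogens. S3 has the formal positive charge and is drawn as a stereocentre. The step as drawn: `Clc1ccc([S@+:3]([CH2-:5])[CH2:7][CH3:4])cc1>>Clc1ccc([S:3][CH3:5])cc1.[CH2:7]=[CH2:4]`.

The step drawn here, read from left to right, is an alpha',beta elimination of a free sulfonium ylide over five centres, the ylide carbon taking the beta hydrogen, giving an alkene and a sulfide.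

In the labels, C7 is the alpha carbon of the ethyl group, C4 is its beta carbon, and C5 is the alpha' carbon. One bond forms and two break. H4-C4 breaks and H4-C5 forms. C7-S3 breaks as well, and C4-C7 rises to a double bond. What is new in the products: S3 is a neutral sulfide sulfur in `[CH3:5][S:3]c1ccc(Cl)cc1`, with C5 now a methyl carbon that holds the former H4, and C4 and C7 are the two methylene ends of ethene, `C=C`.

Measured from the reactant at its lowest located minimum, the two barriers share one level, B3LYP-D3(BJ)/def2-SVP in the gas phase, which also gave geometries and harmonic frequencies; in this class one molecule passes through the saddle point. Zero-point energy is what a molecule's vibrations keep at absolute zero; a barrier takes in its change from starting point to saddle point. With zero-point energy the barrier of this step reads 9.7 kcal/mol, in electronic energy 11.9 kcal/mol: they differ by the correction, -2.2 kcal/mol. The class is counted over 62 steps: their median correction is -2.2 kcal/mol, and four in five of them fall between -2.4 kcal/mol and -1.9 kcal/mol; the step told here lies inside that range. To estimate a further step of this class, take 2.2 kcal/mol off its electronic barrier and expect to be within 0.3 kcal/mol, as for at least four in five counted steps. For this step the median correction gives 9.7 kcal/mol, the computed barrier 9.7 kcal/mol: a gap of 0.0 kcal/mol, inside the margin. B3LYP-D3(BJ)/def2-SVP puts this step's electronic barrier too low: on the same geometries ωB97M-V/def2-TZVP gives 20.5 kcal/mol.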